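How high is the barrier in this molecule? Start with the drawing and read it slowly. Here it is: `c1(Oc2c[c:10]([F:3])[c:2](-[c:4]3[cH:1]cn(c([c:5]3[C:6]#N)=O)CCCC)[cH:8]c2)ccnc(c1)C`. C2 belongs to a benzene ring. C4 belongs to a six-membered ring that holds a nitrogen, with a butyl chain on that nitrogen and a carbonyl group beside it. The bond C2-C4 joins these rings, and it is the moving part. The neural network potential OrbMol v2 yielded both geometries and energies. On the benzene ring, an ether oxygen sits opposite C2 and leads to a pyridine ring with a methyl group, and that whole arm stays out of this walk. The step is a biaryl-type turn through the plane. Around C2-C4, C10 bears a fluorine, C8 bears a hydrogen, C5 bears a cyano group and C1 bears a hydrogen. Going through the plane brings C10 past C1 and C8 past C5. A second flat form, C10 beside C5, was left out.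

The drawing leaves several things open. How far apart do the ring planes stand at each point? How near do the passing atoms come at the saddle point? Does the joining bond itself give way along the path? Do start and end lie level, and how high is the barrier?

Take the shape first. Before the turn the angle between the two ring planes is about 50°, at the transition state 0°, after the turn about 50°. The potential was trained to match ωB97M-V with def2-TZVPD. At the transition state the torsion C10-C2-C4-C5 comes to 180°. At the saddle point, where C10 meets C1, F3···H1 is down to 1.96 Å. At the transition state, where C8 meets C5, H8···C6 is down to 2.12 Å. C2-C4 moves from 1.48 Å before the turn to 1.50 Å at the transition state and to 1.48 Å after the turn. On the benzene side, the angle C8-C2-C4 keeps the value 122° from start to end.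

Now for the energies. Gas-phase electronic energy is meant, counted from the starting form. End minus start comes to 0.4 kcal/mol, and the two count as level. The answer to your question is a 7.5 kcal/mol barrier. The path was followed from a single initial conformer.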